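Let us start with what the drawing gives us. The reactant is `[H]/N=[C:6](\C/[C:1](N)=[N:4]/[H])[CH:3]=O`. C6 is an imine carbon, and it bears the formyl carbon C3 on one side and a methylene group on the other. That methylene group leads on to C1, the carbon of an amidine: C1 carries an amino group and is doubly bonded to N4, which has one hydrogen. The product is `[H]/N=[C:6]1\C[C:1]1(N)[NH:4][CH:3]=O`. Reading across, C3-N4 forms, so the formyl group ends up on nitrogen as a formamide. C6-C3 breaks. C1-C6 forms, and with the methylene carbon that closes a three-membered ring with the imine left outside it. C1-N4 drops to a single bond. The reacting atoms C1, N4, C3 and C6 make up a ring of four atoms at the transition state.

What would one say from the structures alone? The forecaster reasoned that N4 with its lone pair is the only nucleophile present (mistakenly, as the imine nitrogen on C6 is also one, though weaker) and that the aldehyde carbon is the best electrophile, so the nitrogen attack should open the path. It expected C6-C3 to weaken only once the new bond to nitrogen is largely made, and it expected the electron density left on C6 to be handed over to C1 at that point. Ring closure and cleavage would then belong to a second stage of the path. The forecaster pictured the transition state at the hand-over between the stages, which it judged to be a central position. For the height, the forecaster argued that an uncatalysed attack of a neutral nitrogen on a neutral aldehyde should be costly, and that a small-ring product should offer no help from the product side.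

Now we walk the path. Two conventions before we do: the level is B3LYP-D3(BJ)/def2-SVP in the gas phase and the energies are given in electronic energy, unless something else is named; a barrier is counted from the minimum at the reactant end of the path; and by bond order is meant the Wiberg bond order in the IAO basis, by charge the IAO charge.

We stop on the reactant side of the summit and look at the distance between the formyl carbon and the amidine nitrogen, with the two carbon-carbon contacts beside it: 26% into the stretch of the path in which the bonds change, the electronic energy at B3LYP-D3(BJ)/def2-SVP in the gas phase stands at 26.5 kcal/mol above the minimum at the reactant end of the path; C1-C6 is 2.27 Å long (bond order 0.02), C3-N4 is 1.87 Å long (0.37), C6-C3 is 1.59 Å long (0.87).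

Next we want the summit itself. On its place, the transition state lies at 66% of the stretch of the path in which the bonds change. The climb comes out as a barrier of 69.2 kcal/mol in electronic energy above the minimum at the reactant end of the path at B3LYP-D3(BJ)/def2-SVP in the gas phase. On the same geometries, the second functional yields a barrier of 72.9 kcal/mol in electronic energy above the minimum at the reactant end of the path at ωB97M-V/def2-TZVP//B3LYP-D3(BJ)/def2-SVP in the gas phase. Set against that height, the blind forecast of 42.0 kcal/mol for the barrier in electronic energy above the minimum at the reactant end of the path at B3LYP-D3(BJ)/def2-SVP in the gas phase lies 27.2 kcal/mol under the calculated value.

Beyond the summit we look at the same three contacts again, this time with an eye on the closing ring: 75% into the stretch of the path in which the bonds change, the electronic energy at B3LYP-D3(BJ)/def2-SVP in the gas phase stands at 65.0 kcal/mol above the minimum at the reactant end of the path; C1-C6 is 1.86 Å long (bond order 0.57), C3-N4 is 1.44 Å long (0.99), C6-C3 is 2.21 Å long (0.17).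

Which bond moves when? C3-N4 reaches half of its change at 40% of the stretch of the path in which the bonds change, and C1-C6 reaches half of its change at 70% of that stretch. For the breaking bond, C6-C3 reaches half of its change at 60% of that stretch. Turning to the sequence: the blind forecast that C3-N4 would change before C1-C6 along the path holds: along the path C3-N4 changes before C1-C6.

Where the summit stands among the bond changes is the next item on the board, and here the forecast that the transition state would be central holds: judged by how far the bond changes have come, the transition state is central.

The forecast that the path would run in two stages does not hold: the path runs in one stage.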